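What can be said of `COC(=O)[N-:7][N+:8](C)=[CH2:1].CN(C)[CH:4]=[CH2:9]>>COC(=O)[N:7]1[N:8](C)[CH2:1][C@@H:4](N(C)C)[CH2:9]1` before anything is computed? The forecaster reasoned at once that the dimethylamino group should make the alkene strongly electron-rich and that the carbon C1 should be the electrophilic end of the dipole. As drawn, from left to right, this step is a 1,3-dipolar cycloaddition of an azomethine imine to an alkene. Partner A is `[CH2:1]=[N+:8](C)[N-:7]C(=O)OC`, which bears C1, N7 and N8, and partner B is `[CH2:9]=[CH:4]N(C)C`, which bears C4 and C9. Two bonds form, C1-C4 and N7-C9. Meanwhile C1-N8 and C4-C9 each drop to a single bond. N7 bears the ester group, N8 a methyl group, and C4 the dimethylamino group. The drawn product carries a five-membered ring.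

What has to be settled from there? The first matter is how long the forming bonds should be at the transition state. The forecaster reasoned that the most nucleophilic site C9 would not meet the most electrophilic site C1. It expected C1-C4 to be the more advanced bond because C1 should be the clearly electrophilic terminus with a large frontier orbital. It expected N7-C9 to trail, since the nitrogen end should be softer and richer in electrons. The forecaster concluded that both bonds should still be long against their final values. The second matter is the height of the barrier. The forecaster argued that the electron-rich alkene and the formal positive centre should keep the electronic part of the barrier down. It reasoned that the mismatched termini should push the free energy barrier up. It reasoned too that lost translational and rotational freedom should add to the free energy. The third matter is position along the path. The forecaster judged that the transition state should sit between early and late, in a central position.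

Before any number is trusted, what sort of point is being examined? The saddle point has a single imaginary frequency of 383i cm-1, and the path runs in one stage.

How long is the carbon-carbon contact there? The optimised structure has C1-C4 measuring 2.24 Å at the transition state, beside C1-C4 measuring 1.57 Å at the product end of the path. The blind forecast of 2.15 Å for C1-C4 at the transition state is 0.09 Å shorter than the calculated value and counts as a hit. And the contact at the nitrogen terminus? The same structure shows N7-C9 measuring 2.13 Å, beside N7-C9 measuring 1.46 Å at the product end of the path. On the nitrogen side, the blind forecast of 2.45 Å for N7-C9 at the transition state is 0.32 Å longer than the calculated value.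

Lengths leave a question open: how much bond is present at that point? Bond orders are Wiberg bond orders in the IAO basis and charges are IAO charges, at B3LYP-D3(BJ)/def2-SVP. The saddle point carries C1-C4 with a bond order of 0.37 at the transition state and N7-C9 with a bond order of 0.36. Among the bonds drawn double, it has C1-N8 with a bond order of 1.33 and C4-C9 with a bond order of 1.43. Measured against the whole path, C1-C4 has made 39% of its change in bond order, and N7-C9 has made 37% of its change in bond order.

Do the two forming bonds keep pace? At the transition state, C1-C4 and N7-C9 are about equally far along, with a synchronicity of 0.98 at the transition state. Does the motion across the saddle point tell the same thing? C1-C4 makes up 65% of the stretching of the two forming bonds in the imaginary mode, and N7-C9 makes up 35% of the stretching of the two forming bonds in the imaginary mode. On average the two forming bonds stand at 38% of their change in bond order at the transition state. Where on the path does that place this point? The blind forecast that the transition state would be central does not hold: the transition state is early.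

What has passed between the partners by then? Partner B has given up 0.08 e of charge at the transition state, and partner A has taken up 0.08 e of charge at the transition state.

Energy enters at this point, under one convention: unless something else is named, barriers are counted from the complex of the two partners and given in free energy (harmonic, 1 M), in the gas phase, at PBE0-D3(BJ)/def2-TZVP//B3LYP-D3(BJ)/def2-SVP. The transition state computed for this step is the endo one. Where do the frontier orbitals stand before the partners meet? For the pair that matters here, the calculation places the HOMO of partner B at -5.3 eV at B3LYP-D3(BJ)/def2-SVP and the LUMO of partner A at -1.6 eV at B3LYP-D3(BJ)/def2-SVP. Set beside the opposite pairing, the gap from the HOMO of partner B to the LUMO of partner A at B3LYP-D3(BJ)/def2-SVP, 3.7 eV, is smaller than the gap from the HOMO of partner A to the LUMO of partner B at B3LYP-D3(BJ)/def2-SVP, 7.1 eV.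

What does it cost to bend each partner into its saddle-point shape? For the dipole, the answer is an electronic distortion energy of partner A of 13.7 kcal/mol at B3LYP-D3(BJ)/def2-SVP in the gas phase. For the alkene, the answer is an electronic distortion energy of partner B of 9.4 kcal/mol at B3LYP-D3(BJ)/def2-SVP in the gas phase. Against that cost stands an electronic interaction energy of -14.8 kcal/mol between the two distorted partners at the transition state at B3LYP-D3(BJ)/def2-SVP in the gas phase.

What is the step worth from end to end? The path closes with a -27.5 kcal/mol reaction energy between the minima at the two ends of the path, in free energy (harmonic, 1 M) at PBE0-D3(BJ)/def2-TZVP//B3LYP-D3(BJ)/def2-SVP in the gas phase.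

Two heights remain to be asked for. Counted from the separated molecules, the electronic climb comes out as a barrier of 8.4 kcal/mol above the separated molecules, in electronic energy at B3LYP-D3(BJ)/def2-SVP in the gas phase. And the height in free energy, counted from the complex? The calculation arrives at a barrier of 22.4 kcal/mol above the complex of the two partners, in free energy (harmonic, 1 M) at PBE0-D3(BJ)/def2-TZVP//B3LYP-D3(BJ)/def2-SVP in the gas phase. The blind forecast of 15.0 kcal/mol for the barrier in free energy (harmonic, 1 M) above the complex of the two partners at PBE0-D3(BJ)/def2-TZVP//B3LYP-D3(BJ)/def2-SVP in the gas phase lies 7.4 kcal/mol under the calculated value.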